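`CO[C:5]([O:3][CH2:8][C:2](Cl)=[CH2:7])=[CH2:9]>>CO[C:5](=[O:3])[CH2:9][CH2:7][C:2](Cl)=[CH2:8]`

`CC[C:2](=[CH2:7])[CH2:8][O:3][C:5](OC)=[CH2:9]>>CC[C:2]([CH2:7][CH2:9][C:5](OC)=[O:3])=[CH2:8]`

The pair shown is made of two reactions of a single class: from left to right as drawn, a Claisen-type [3,3]-sigmatropic rearrangement of an allyl vinyl or allyl aryl ether, sulfide or amine each time.

The single change between the two structures stands on C2: the chloro member carries a chlorine atom there, the ethyl member an ethyl group. The left-hand side of each reaction is an open-chain ether. Its oxygen, O3, joins C8 to C5. C8 is bonded to C2, and C2 is double-bonded to the methylene end C7. C5 carries a methoxy group and is double-bonded to the methylene end C9. The right-hand side of each reaction is an open-chain methyl ester, with O3 as its carbonyl oxygen on C5. Its chain runs from C5 through C9 and C7 to C2, and C2 is double-bonded to the methylene end C8. In both members, the right-hand side has the new single bond C9-C7, and O3-C8 is lost. C5-O3 rises to a double bond, as does C8-C2. C9-C5 drops to a single bond, as does C2-C7. On both sides the changed group stands on C2, itself an atom whose bonds change and the neighbour of C7 and C8. On the left-hand side, C2 belongs to the double bond C2-C7. On the right-hand side, it belongs to the double bond C8-C2.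

The four reaction energies are computed at B3LYP-D3(BJ)/def2-SVP for the gas phase; which member has the lower, that is the more negative, reaction energy is said only for differences above 1.0 kcal/mol; neither kind of energy has structures of its own: structures and harmonic frequencies are those of B3LYP-D3(BJ)/def2-SVP; for both members the reaction energy is taken between the reactant and the product, each at its lowest located minimum, right-hand side less left-hand side; each free energy is that of ideal gases at 1 atm and 298.15 K.

In electronic energy the chloro member shows a reaction energy of -37.0 kcal/mol, the ethyl member one of -35.5 kcal/mol, so that the chloro member lies 1.5 kcal/mol lower.

In free energy, -37.0 kcal/mol is computed as the reaction energy of the chloro member, -35.6 kcal/mol as that of the ethyl member; the two differ by 1.4 kcal/mol, with the chloro member the lower.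

The ethyl member's reaction energy less the chloro member's equals the energy of an exchange on paper, in which the ethyl member's reaction runs forwards and the chloro member's backwards.

From electronic energy to free energy, 0.0 kcal/mol is the shift of the chloro member's reaction energy and -0.1 kcal/mol that of the ethyl member's: the difference goes from +1.5 kcal/mol to +1.4 kcal/mol, a change of 0.1 kcal/mol.

For 1,477 pairs from 1,515 reactions of the class, one reaction energy shifts by 0.7 kcal/mol and a pair's difference by 0.6 kcal/mol (median sizes); in eight pairs out of ten the difference changes by 1.2 kcal/mol at most; for the 1,083 pairs that can be ranked in electronic energy, the ranking in free energy is the same in 939, reversed in none and too close to call in 144; this pair was itself counted.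

In the case of one more pair from this class, carry the difference in electronic energy over unchanged; eight times out of ten the difference in free energy lies within 1.2 kcal/mol of that; of the 1,083 ranked pairs the ranking survives in 939; for a single reaction energy the median shift is 0.7 kcal/mol, above the difference's 0.6 kcal/mol yet under two times that; the accuracy of the harmonic treatment is not what these counts test.

For this pair the rule is off by 0.1 kcal/mol, a miss within the 1.2 kcal/mol that covers eight pairs in ten; the ranking is the same both times: the chloro member lies lower in electronic energy and in free energy.

How often such an estimate holds was counted on some computed cases of the class; for further cases it may hold less often.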